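The forecaster could see the structures, the bonds that change, the level and the medium. It could see no number of the calculation. I start where it started, with the drawing: `F/[CH:3]=[CH:4]/[CH:9]=[CH:8]/COC/[CH:5]=[CH:1]/Cl>>F[C@@H:3]1[CH:4]=[CH:9][C@@H:8]2COC[C@@H:5]2[C@H:1]1Cl`. The step drawn here, read from left to right, is an intramolecular Diels-Alder reaction.

I read the atoms off one at a time. C3 carries the fluorine. C1 carries the chlorine. The diene runs through C3, C4, C9 and C8. The dienophile is the double bond C1-C5. The chain that links C8 to C5 runs carbon, oxygen, carbon. Two bonds form, C3-C1 and C8-C5. C8-C5 closes the ring that holds the oxygen. C3-C1 closes the other ring. The product has a five-membered ring fused to a six-membered ring. C4-C9 rises to a double bond. C3-C4 drops to a single bond. C9-C8 drops to a single bond. C1-C5 drops to a single bond.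

Now I follow the forecaster. The forecaster expected the two new bonds to be unequal. It reasoned that the short tether would hold C8 and C5 close, so C8-C5 should be the more advanced bond. The forecaster thought C3-C1 would lag and stay longer, because it would join the two carbons that bear halogens. Neither halogen was thought to activate the dienophile strongly. The forecaster judged that the barrier would be that of an essentially unactivated reaction. The tether should lower it somewhat. Bringing the diene out of its extended resting form should raise it again. The forecaster concluded that one moderately advanced bond and one long bond would put the transition state centrally between reactant and product.

I turn to the calculation, and I take the energy before the geometry. The setting, unless another is named: electronic energy, ωB97M-V/def2-TZVP//B3LYP-D3(BJ)/def2-SVP, the gas phase, with a barrier measured from the reactant at its lowest located minimum. For this step the calculation gives a 28.1 kcal/mol barrier at ωB97M-V/def2-TZVP//B3LYP-D3(BJ)/def2-SVP in the gas phase, in electronic energy, above the reactant at its lowest located minimum. The blind forecast of 27.5 kcal/mol for the barrier in electronic energy above the reactant at its lowest located minimum at ωB97M-V/def2-TZVP//B3LYP-D3(BJ)/def2-SVP in the gas phase proved 0.6 kcal/mol too low, which counts as a hit. The step as a whole carries a -42.4 kcal/mol reaction energy at ωB97M-V/def2-TZVP//B3LYP-D3(BJ)/def2-SVP in the gas phase, in electronic energy, between the reactant and the product, each at its lowest located minimum.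

Next comes the bond between the two halogen-bearing carbons. The optimised structure has C3-C1 at 2.26 Å at the transition state. The forecast of 2.35 Å for C3-C1 proved 0.09 Å too long, which counts as a hit.

Then I take the bond inside the tether. The same structure has C8-C5 at 2.23 Å. The forecast of 2.15 Å for C8-C5 proved 0.08 Å too short, which counts as a hit.

For scale, I look at the finished bonds. The path ends with C3-C1 at 1.52 Å at the product end of the path and C8-C5 at 1.55 Å.

The ring fusion at the transition state is cis. Now I look at the motion over the saddle. The transition state has a single imaginary frequency of 502i cm-1. Of the stretching of the two forming bonds in the imaginary mode, C3-C1 makes up 57%. The path has a single stage.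

One question remains: how far has each bond come? By bond order is meant the Wiberg bond order in the IAO basis, by charge the IAO charge, at B3LYP-D3(BJ)/def2-SVP. The bond order of C3-C1 at the transition state, 0.33, and that of C8-C5, 0.34, are about the same. Around the diene, the calculation has C4-C9 with a bond order of 1.39 at the transition state, C3-C4 with a bond order of 1.45 and C9-C8 with a bond order of 1.47. The old dienophile bond stands as C1-C5 with a bond order of 1.49. C3-C1 has made 34% of its change in bond order, and C8-C5 has made 35% of its change in bond order. C8-C5 and C3-C1 are about equally far along at the transition state. Along the path C8-C5 and C3-C1 change together. On average the two forming bonds stand at 35% of their change in bond order at the transition state. The blind forecast that the transition state would be central does not hold: this is an early transition state.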